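`Fc1ccc(C[N+:4]([B-:3](F)(F)[CH2:5][CH:9]=[CH2:6])=[CH2:8])cc1`

Boron B3 carries two fluorines and an allyl chain, attached through its methylene carbon C5, and bears a formal negative charge. Its neighbour N4 bears the formal positive charge, a fluorobenzyl group and a double bond to the methylene carbon C8. At the far end of the allyl chain lies the terminal alkene carbon C6. The reaction as drawn is `Fc1ccc(C[N+:4]([B-:3](F)(F)[CH2:5][CH:9]=[CH2:6])=[CH2:8])cc1>>Fc1ccc(C[N:4]([B:3](F)F)[CH2:8][CH2:6][CH:9]=[CH2:5])cc1`.

The step drawn here, read from left to right, is a transfer of the allyl group from boron to the imine carbon within the adduct of an allylborane with an imine, over a ring of six, giving an aminoborane.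

Reading the two sides against each other, C6-C8 forms and C5-B3 breaks. In the same step C6-C9 drops to a single bond, C9-C5 rises to a double bond and N4-C8 drops to a single bond. Going round from B3 through N4, C8, C6 and C9 to C5 closes a ring of six atoms. What, then, are the distances across the two reacting contacts at the saddle point? The optimised structure has 2.13 Å for C6-C8 and 1.88 Å for C5-B3 at the transition state, and the reacting atoms are arranged as a boat. The ends of the path supply the reference points, with C5-B3 at 1.63 Å at the reactant end of the path and C6-C8 at 1.54 Å at the product end of the path.

Bond orders are Wiberg bond orders in the IAO basis and charges are IAO charges, at B3LYP-D3(BJ)/def2-SVP. How far has each of the two bonds travelled, and do they change in concert? In the calculation, C6-C8 has made 43% of its change in bond order at the transition state, and C5-B3 has made 36% of its change in bond order. Along the path C6-C8 and C5-B3 change together, with a synchronicity of 0.91 at the transition state. What of the bonds around the rest of the ring? The allyl chain has C9-C5 with a bond order of 1.34 at the transition state and C6-C9 with a bond order of 1.47. On the nitrogen side, the saddle point has N4-C8 with a bond order of 1.41 and B3-N4 with a bond order of 0.88.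

Where does this point lie between reactant and product? The two forming and breaking bonds have made 40% of their change in bond order on average, and the saddle point is early. Is there any intermediate on the way? The path runs in one stage.

What remains is the energy of the passage. Here, energies are given in free energy (low modes after Grimme, 1 atm) at B3LYP-D3(BJ)/def2-TZVP//B3LYP-D3(BJ)/def2-SVP in the gas phase and a barrier is counted from the minimum at the reactant end of the path, unless something else is named. The calculation gives a barrier of 12.9 kcal/mol at B3LYP-D3(BJ)/def2-TZVP//B3LYP-D3(BJ)/def2-SVP in the gas phase, in free energy (low modes after Grimme, 1 atm), above the minimum at the reactant end of the path. The aminoborane at the end of the step stands at a reaction energy of -23.3 kcal/mol at B3LYP-D3(BJ)/def2-TZVP//B3LYP-D3(BJ)/def2-SVP in the gas phase, in free energy (low modes after Grimme, 1 atm), between the minima at the two ends of the path.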